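Let us read the groups off the reaction as drawn: `Clc1ccc(/[CH:4]=[S+:3]/[O-:6])cc1.N#CC[C:7]#[CH:1]>>N#CC[C:7]1=[CH:1][C@H:4](c2ccc(Cl)cc2)[S:3][O:6]1`. What sits on the reacting atoms? On the left, C4 carries one hydrogen and a para-chlorophenyl ring, and it is doubly bonded to S3. S3 carries a formal plus charge and is singly bonded to O6, which carries a formal minus charge. So you have a chain of three atoms, C4, S3 and O6, with formal charges on two of them and the aryl ring at the carbon end.

And the other partner? It is a terminal alkyne. C1 is the end carbon with its hydrogen, and C7 is the inner carbon, which bears a methylene joined to a cyano group. That cyano group carries no label and is the same on both sides of the arrow.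

Now, what must happen to get from left to right? Take the ends of your three-atom chain and the two alkyne carbons: C4 meets C1, and O6 meets C7. Two bonds form, C4-C1 and O6-C7. What becomes of the old multiple bonds? C4-S3 drops to a single bond, and C1-C7 drops to a double bond. The formal charges on S3 and O6 are gone in the product.

What does the product look like? You get a five-membered ring that runs C7, C1, C4, S3, O6 and back to C7. C4 is a stereocentre bearing its hydrogen and the aryl ring, C1 keeps its hydrogen, and C7 keeps the cyano-bearing methylene. At the saddle point the reacting atoms form a ring of five atoms.

How high is that saddle point?

Each number in a solvent rests on single points at the gas-phase geometries, in electronic energy at B3LYP-D3(BJ)/def2-SVP, and is set against the gas phase; the barrier is counted from the complex of the two partners; up to 0.5 kcal/mol counts as about the same. The calculation gives this step a barrier of 15.2 kcal/mol in the gas phase. For acetonitrile, the conductor-like model raises the barrier by 1.2 kcal/mol; SMD raises it by 0.8 kcal/mol. For toluene, the conductor-like model raises the barrier by 0.7 kcal/mol; SMD raises it by 0.3 kcal/mol: the second counts as about the same as in the gas phase. In the conductor-like model the barrier comes out about the same in acetonitrile and in toluene: 0.5 kcal/mol apart. Charges are IAO charges. As drawn, the labelled atoms are C4, S3 and O6 of the three-atom chain and C1 and C7 of the alkyne; at them C4-C1 and O6-C7 form, C4-S3 drops to a single bond and C1-C7 drops to a double bond. At the transition state the labelled atoms bear 0.30 e less charge, signs aside, than at the reactant end of the path. Take 100 steps computed alike whose labelled atoms bear over 0.10 e less charge, signs aside, at the transition state: acetonitrile in the conductor-like model lowers the barrier in 31 of them, leaves it about the same in 35 and raises it in 34; this step is among the 34 with the higher barrier; in SMD acetonitrile raises this step's barrier.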